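`N#CC[C:1]#[N+:7][S-:6].CS[CH:5]=[CH2:8]`

A cyanomethyl group sits on C1 and a methylthio group sits on C5 in the step `N#CC[C:1]#[N+:7][S-:6].CS[CH:5]=[CH2:8]>>CS[C@H:5]1[C:1](CC#N)=[N:7][S:6][CH2:8]1`. As drawn, from left to right, this step is a 1,3-dipolar cycloaddition of a nitrile sulfide to an alkene.

The left-hand molecule, `N#CC[C:1]#[N+:7][S-:6]`, has a reacting unit of three atoms in a row: C1, N7 and S6. C1 is triple-bonded to N7, N7 carries a formal positive charge, and S6, at the end of the chain, carries a formal negative charge. Beyond C1 the molecule has one methylene carbon and then the cyano group, which takes no part in the bond changes. The partner, `[CH2:8]=[CH:5]SC`, is methyl vinyl sulfide. Its double bond joins C5 to C8. C5 carries one hydrogen and the sulfur of the methylthio group, and C8 is a methylene end with two hydrogens.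

Two bonds form, and they join the two molecules at both ends of the reacting unit. C1-C5 forms between the carbon end of the unit and the alkene carbon that bears the methylthio group. S6-C8 forms between the sulfur end of the unit and the methylene end of the alkene. C5-C8 drops to a single bond. C1-N7, drawn as a triple bond on the left, is drawn as a double bond on the right. The product, `CS[C@@H:5]1[CH2:8][S:6][N:7]=[C:1]1CC#N`, is neutral, and what is new in it is a five-membered ring of C1, N7, S6, C8 and C5, with the cyanomethyl group on C1 and the methylthio group on C5, a stereocentre drawn with one configuration.

B3LYP-D3(BJ)/def2-SVP, gas phase, for energies, geometries and harmonic frequencies alike; in this class two molecules meet at the saddle point, and both barriers count from the separated molecules. Zero-point energy is what a molecule's vibrations keep at absolute zero; a barrier takes in its change from starting point to saddle point. A correction of +0.9 kcal/mol leads from 2.1 kcal/mol in electronic energy to 3.0 kcal/mol with zero-point energy. 491 reactions counted for the class: a median correction of +1.0 kcal/mol, four in five between +0.7 kcal/mol and +1.3 kcal/mol. For a further reaction of the class: its electronic barrier plus 1.0 kcal/mol, margin 0.3 kcal/mol: enough in at least four of five counted reactions. This reaction's own sum, 3.1 kcal/mol, misses the computed 3.0 kcal/mol by 0.1 kcal/mol: inside the margin.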